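Which bonds between the labelled atoms have to be made and broken in `CC(=O)[C@H]1[C@H](N(C)C)[C@@H:3]2[C:8](=O)[O:1][C@H:2]1[CH:7]=[CH:9]2>>O=[C:8]=[O:1].CC(=O)[C@H]1[C@H](N(C)C)[CH:3]=[CH:9][CH:7]=[CH:2]1`?

As drawn, from left to right, this step is a retro-Diels-Alder loss of carbon dioxide from the bicyclic adduct of a 2-pyrone and an alkene.

Two bonds are gone on the product side: C3-C8 breaks, and C2-O1 breaks. No two atoms that stand apart in the reactant are bonded to each other in the products.

What does the reactant look like around these atoms? Its carbon ring has six members. A bridge of two atoms, one carbon and one oxygen, spans that ring from one side to the other. C3 bears the bridge carbon C8, and C2 bears the bridge oxygen O1. C8 also carries a carbonyl oxygen, which makes the bridge an ester group. C3 and C2 each carry one hydrogen. Between them runs a path of two carbons, C9 and C7, each with one hydrogen and joined by a double bond. The other path between them also has two carbons: the one bonded to C3 bears a dimethylamino group, and the one bonded to C2 bears an acetyl group.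

What leaves the ring? C8 departs with O1 and the carbonyl oxygen as carbon dioxide, `O=[C:8]=[O:1]`. O1-C8 rises to a double bond.

What is the second product? It is the cyclohexadiene `CC(=O)[C@@H]1[CH:2]=[CH:7][CH:9]=[CH:3][C@H]1N(C)C`. C3-C9 rises to a double bond, C7-C2 rises to a double bond, and C9-C7 drops to a single bond. C3 and C2 are now the two ends of the diene, and C9 and C7 are its middle carbons.

The energies are electronic, in the gas phase; only the level of the energy changes: the geometries are those of B3LYP-D3(BJ)/def2-SVP; each reaction energy is taken between the separate, relaxed molecules of the two sides.

The reaction energy of this step is -7.2 kcal/mol at B3LYP/def2-SVP, -0.6 kcal/mol at B3LYP-D3(BJ)/def2-SVP; that is a shift of +6.6 kcal/mol.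

Within the class, over 384 counted steps, shifts run from +5.5 kcal/mol to +7.2 kcal/mol in eight cases of ten, with a median of +6.2 kcal/mol; this step is among those counted and lies inside that span.

As to a further step of the class, the reaction energy at B3LYP-D3(BJ)/def2-SVP is estimated as the one at B3LYP/def2-SVP plus 6.2 kcal/mol, usually to within 1.0 kcal/mol (how far the span above reaches from its median); it is the shift's spread that the margin measures: how near either level comes to the true value is another matter.

For this step the rule yields -7.2 kcal/mol plus 6.2 kcal/mol, that is -1.0 kcal/mol; at B3LYP-D3(BJ)/def2-SVP the calculation gives -0.6 kcal/mol, a gap of 0.4 kcal/mol, inside the margin.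

How often such an estimate holds was counted on some computed cases of the class; for further cases it may hold less often.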